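Which atoms of this molecule take part when it rearranges, and which bonds change between them?

Start with the ring of six reacting atoms at the saddle point, and read its members off the labels of the reaction as drawn: `O=[N+]([O-])/[CH:8]=[CH:9]\[O:3][CH2:6][C:1]#[CH:5]>>O=[N+]([O-])[C@@H:8]([CH:5]=[C:1]=[CH2:6])[CH:9]=[O:3]`.

The step drawn here, read from left to right, is a propargyl Claisen-type [3,3]-sigmatropic rearrangement to an allene.

Going round that ring, the atoms are C8, C9, O3, C6, C1 and C5, and the closing link, between C5 and C8, is absent in the reactant.

The reactant is an open chain with two unsaturated ends joined through one oxygen atom. On one side of O3 stands a carbon-carbon double bond, C8-C9. C9 carries O3 and one hydrogen, and C8 carries one hydrogen and the nitro group, whose nitrogen has a formal plus charge and one of whose oxygens has a formal minus charge. The nitro group and O3 are drawn cis across that double bond. On the other side of O3 stands C6, a methylene carbon, and C6 is bonded to C1, one end of the carbon-carbon triple bond C1-C5. C1 has no hydrogen, and C5, the terminal alkyne carbon, has one.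

Now the changes. One bond forms, C8-C5, and it joins the carbon with the nitro group to the alkyne end. One bond breaks, O3-C6, the link between the oxygen and the methylene carbon. The other four bonds change in order only. C9-O3 rises to a double bond, and C6-C1 rises to a double bond. C8-C9 drops to a single bond. C1-C5, drawn triple in the reactant, is drawn double in the product. The nitro group stays on C8.

What is new in the product is an aldehyde at C9, with O3 as its carbonyl oxygen, and an allene running through C5, C1 and C6, with two hydrogens on C6 and one on C5. C8 now bears four different groups: the nitro group, one hydrogen, the aldehyde carbon C9 and the allene carbon C5. It is drawn as a stereocentre of one configuration.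

B3LYP-D3(BJ)/def2-SVP for energies, geometries and harmonic frequencies alike, an ideal gas at 298.15 K and 1 atm; in this class one molecule passes through the saddle point, and barriers count from the reactant at its lowest located minimum.

From electronic to Gibbs free energy a barrier adds three changes: zero-point energy, thermal enthalpy, and entropy times minus the temperature.

The barrier goes from 26.3 kcal/mol in electronic energy to 25.3 kcal/mol in free energy: by -1.0 kcal/mol.

177 reactions of the class are counted: their median correction is -0.6 kcal/mol, and four of five run from -1.4 kcal/mol to +0.5 kcal/mol; here it lies inside that range.

A margin of 1.1 kcal/mol around the electronic barrier less 0.6 kcal/mol took in at least four in five of these reactions: keep it for a further reaction.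

26.3 kcal/mol less 0.6 kcal/mol leaves 25.7 kcal/mol; computed: 25.3 kcal/mol; the gap, 0.4 kcal/mol, lies inside the margin.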